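Let us read the board first: `C[C:9]([CH:7]=[CH2:5])=[CH2:4].O=C1C=C(Br)C(=O)[CH:8]=[CH:6]1>>C[C:9]1=[CH:7][CH2:5][C@H:6]2C(=O)C=C(Br)C(=O)[C@H:8]2[CH2:4]1`. We have a diene with a methyl group on C9, one of its two inner carbons, and a quinone with a bromine on its ring. C9 is on neither of the bonds that form, but it stands next to C4, which is. The other member puts a fluorine on C9, and so we have the diene `[CH2:5]=[CH:7][C:9](=[CH2:4])F` with the same quinone `O=C1[CH:6]=[CH:8]C(=O)C(Br)=C1`. In both members C5-C6 forms and C4-C8 forms, at the two ring carbons C6 and C8 that carry hydrogen.

What should this swap do? One would expect the quinone to want electron density from the diene. The forecaster reasoned that the methyl group would donate weakly and put extra density at C4. The forecaster reasoned that the fluorine would give density through its lone pairs and that its pull through the sigma framework would be the stronger effect. That should make the fluorinated diene a poorer partner for the quinone. The forecaster expected the methyl member to have the lower barrier and a real gap between the two.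

Unless something else is named, an energy here is an electronic energy at ωB97M-V/def2-TZVP on geometries from B3LYP-D3(BJ)/def2-SVP in the gas phase, and a barrier is counted from the separated molecules. The blind forecast that the methyl member would have the lower barrier holds: the barrier in electronic energy above the separated molecules at ωB97M-V/def2-TZVP//B3LYP-D3(BJ)/def2-SVP in the gas phase for the methyl member, 11.7 kcal/mol, is lower than that for the fluoro member, 14.5 kcal/mol. On the size of the gap, the blind forecast of 2.0 kcal/mol for the gap by which the methyl member would lie below the other, both barriers taken in electronic energy above the separated molecules at ωB97M-V/def2-TZVP//B3LYP-D3(BJ)/def2-SVP in the gas phase, came out 0.8 kcal/mol too small, which counts as a hit. Going from the methyl group to the fluorine on C9, the barrier in electronic energy above the separated molecules at ωB97M-V/def2-TZVP//B3LYP-D3(BJ)/def2-SVP in the gas phase of the fluoro member lies 2.8 kcal/mol above that of the methyl member. We can put a second pair of barriers beside that one: the barrier in electronic energy above the separated molecules at B3LYP-D3(BJ)/def2-SVP in the gas phase for the fluoro member, 7.8 kcal/mol, is higher than that for the methyl member, 4.5 kcal/mol.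

Now we turn to the two transition states, each endo, with the reacting atoms in a ring of six. Charges are IAO charges and bond orders are Wiberg bond orders in the IAO basis, at B3LYP-D3(BJ)/def2-SVP. C4-C8 stands next to the change, and we set it beside C5-C6 in each member. C4-C8 and C5-C6 are about equally far along at the transition state of the methyl member, and at the transition state of the fluoro member, C4-C8 and C5-C6 are about equally far along. On the position of the saddle point along the path, the transition state is early in both members. Looking beyond those two bonds, the two members are about the same in the mean share of their change in bond order that the two forming bonds have made, the charge on C5, the charge on C6, the charge on C8 and the synchronicity, all at the transition state.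

At the far end of the step, the reaction energy in electronic energy between the separate, relaxed molecules of the two sides at ωB97M-V/def2-TZVP//B3LYP-D3(BJ)/def2-SVP in the gas phase for the methyl member, -46.0 kcal/mol, is lower than that for the fluoro member, -44.9 kcal/mol. One reacting atom is still open: C4, the diene end beside the changed group. The charge on C4 at the transition state of the methyl member, -0.24 e, is more positive than that at the transition state of the fluoro member, -0.29 e.

Does the charge on C4 go along with the barrier here?

In this pair the lower barrier in electronic energy above the separated molecules at ωB97M-V/def2-TZVP//B3LYP-D3(BJ)/def2-SVP in the gas phase goes with the less negative charge on C4 at the transition state.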